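A: On seeing `CC(C)=C(C)OC(N)=O`, the forecaster thought of a cyclic elimination in which the carbamate's carbonyl oxygen would reach round to a hydrogen of the methyl group.

B: Let me read the labelled drawing, `CC(C)=[C:8]([O:7][C:5](N)=[O:9])[CH3:6]`, beside the products `N[C:5]([OH:9])=[O:7]` and `CC(C)=[C:8]=[CH2:6]`. O9-H6 forms. C6-H6 breaks and C8-O7 breaks. C6-C8 and C5-O7 rise to double bonds, and C5-O9 drops to a single bond. The reacting atoms make a ring of six atoms. How did the reasoning reach a barrier?

A: The forecaster reasoned that the amino group on C5 would feed electron density into the carbonyl group. It reasoned that O9 should then take up a hydrogen more readily than the carbonyl oxygen of a plain ester would, which should bring the barrier down.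

B: And against that?

A: The forecaster argued that C6 would be a reluctant hydrogen donor, since it mistakenly judged the methyl group, which is in fact allylic, to be unactivated. It also expected the cumulated double bonds of the product to cost energy at the transition state and on the product side. Weighing the two, the forecaster expected a barrier somewhat under that of a simple ester pyrolysis.

B: What about the look of the transition state?

A: The forecaster expected the hydrogen transfer to be roughly half done. It reasoned that the new carbon-carbon double bond would be only partly made and that the products should lie above the reactant. From that the forecaster concluded that the transition state would be central. It pictured the hydrogen somewhat closer to O9 than an even division would put it, and it guessed both distances to H6 accordingly.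

B: Then we turn to the calculation.

The RGD1 data set reports no path followed from this saddle point at a DFT level; it assigned the saddle point to this reaction with a trained classifier. The saddle point and the energies are the set's: electronic energies at B3LYP-D3/TZVP in the gas phase, each side as the set optimised it, each molecule on its own. Ours, at B3LYP-D3(BJ)/def2-SVP on the set's geometries, are the bond orders (Wiberg, IAO basis) and the IAO charges.

A: I take the hydrogen's two contacts one at a time. The optimised saddle point has an O9-H6 distance of 1.59 Å at the transition state.

B: On that distance: the forecast of 1.25 Å for O9-H6 came out 0.34 Å too short.

A: On the carbon side of H6 the geometry shows a C6-H6 distance of 1.19 Å.

B: The forecast of 1.35 Å for C6-H6 came out 0.16 Å too long. What of the carbon-oxygen bond that breaks?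

A: The same structure has a C8-O7 distance of 2.46 Å, and it carries a C8-O7 bond order of 0.15.

B: How far has each bond come, in bond order?

A: For the two bonds to hydrogen, O9-H6 stands at 23% of its change in bond order, and C6-H6 stands at 30% of its change in bond order. For the third bond, C8-O7 stands at 84% of its change in bond order.

B: So how do they stand against one another?

A: At the transition state, C8-O7 is further along than O9-H6, and C8-O7 is further along than C6-H6 at the transition state. The bond orders show it too: the bond order of C6-H6 at the transition state, 0.65, is larger than that of C8-O7, 0.15.

B: And inside the carbamate and at the growing double bond?

A: The two oxygens' bonds to C5 come out with a C5-O7 bond order of 1.42 at the transition state and a C5-O9 bond order of 1.38. Between the carbons there is a C6-C8 bond order of 1.33.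

B: Is there an overall figure for the position?

A: Yes: on average the three forming and breaking bonds stand at 46% of their change in bond order.

B: As to where the saddle point lies between the two sides, the blind forecast that the transition state would be central holds: this is a central transition state. Now the energies, please.

A: For the two products the computed energies yield a reaction energy that comes to 32.7 kcal/mol. The way back has a reverse barrier of 38.5 kcal/mol above the separate products. In the forward direction the calculation finds a barrier of 71.2 kcal/mol above the reactant.

B: Concerning that height, the blind forecast of 44.0 kcal/mol for the barrier came out 27.2 kcal/mol too low.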